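Bonds to make and break, read from `[CH3:6][OH:1].C[C:9](CCC#N)=[O:7]>>[CH2:6]=[O:1].C[C@H:9](CCC#N)[OH:7]`: H6-C9 and H1-O7 form, H6-C6 and O1-H1 break.

The step drawn here, read from left to right, is an uncatalysed transfer of two hydrogens from an alcohol to a carbonyl group.

What are the two molecules? The alcohol is methanol, `[CH3:6][OH:1]`: C6 bears O1 and three hydrogens, H6 among them, and O1 bears H1. The carbonyl partner is a ketone, `C[C:9](=[O:7])CCC#N`: C9 is joined to O7 by a double bond and also carries a methyl group and a chain of two methylene groups that ends in a cyano group.

What is new on the far side? C6-O1 rises to a double bond. C9-O7 drops to a single bond. The methanol carbon leaves as formaldehyde, `[CH2:6]=[O:1]`. The ketone becomes the secondary alcohol `C[C@@H:9]([OH:7])CCC#N`, in which C9 now bears the former H6 and O7 now bears the former H1, with the configuration at C9 as drawn.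

The two barriers told here count from the separated molecules; in this class two molecules meet at the saddle point; all at B3LYP-D3(BJ)/def2-SVP in the gas phase, the geometries and harmonic frequencies too. To the electronic barrier is added the change in zero-point energy, the energy that a molecule's vibrations keep even at absolute zero. This step has an electronic barrier of 23.3 kcal/mol; with zero-point energy it stands at 21.3 kcal/mol: a correction of -2.0 kcal/mol. -2.4 kcal/mol is the median correction over 131 of the class's steps, and -2.9 kcal/mol to -2.0 kcal/mol holds four in five of them; the step told here lies at the upper end of that range. Taking 2.4 kcal/mol off the electronic barrier of each of these steps gave the one with zero-point energy to within 0.5 kcal/mol in at least four cases in five: the margin to keep. Applied here the rule yields 20.9 kcal/mol, the calculation 21.3 kcal/mol; that leaves 0.4 kcal/mol, which is inside the margin. With the geometries unchanged, a better level, ωB97M-V/def2-TZVP, gives this step an electronic barrier of 32.6 kcal/mol.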